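In `Cn1cc(-c2cc([c:1]c(N(C(=O)c3cn(c4ccc(OC)cc34)C(=O)C)C[CH:2]=[CH2:5])c2)C(=O)OC(C)(C)C)cn1>>c1c(cc2[c:1](c1C(OC(C)(C)C)=O)[C@H:2]([CH2:5])CN2C(c1c2c(n(c1)C(=O)C)ccc(OC)c2)=O)-c1cnn(c1)C`, C1 is a ring carbon that carries the unpaired electron in the reactant. One neighbouring ring carbon bears the tert-butyl ester group and the other bears the amide nitrogen. The allyl group hangs on that same nitrogen, with C2 as its inner carbon and C5 as its terminal methylene end.

The step is an attack of an aryl radical on an allyl group that closes a five-membered ring.

Which bonds change? C2-C1 forms, and C5-C2 becomes single. In the product the unpaired electron sits on C5.

What should the structures lead one to anticipate? The forecaster reasoned that a new sigma bond in place of a pi bond would release much energy. It reasoned that a very reactive aryl radical becoming a more stable alkyl radical would add to this. The forecaster expected an early transition state and a small barrier. The forecaster judged that the tether would add some cost compared with an untethered addition. It expected C2-C1 to be long at the transition state, and it reasoned that the tether would compress that bond slightly.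

How long are the two bonds at the saddle point? The reactant has C5-C2 measuring 1.33 Å at the start of the path. The optimised saddle point shows C2-C1 of length 2.31 Å in the transition structure and C5-C2 measuring 1.34 Å at the transition state. As to the forming bond, the forecast of 2.32 Å for C2-C1 is 0.01 Å longer than the calculated value. Ring closure then gives C2-C1 measuring 1.53 Å at the product end of the path and C5-C2 measuring 1.48 Å at the product end of the path.

How high is the barrier, and where does the step finish? Numbers mean gas-phase electronic energy, measured from the starting minimum. Behind the coordinates and energies stands a neural network potential, OrbMol v2. The calculation gives a barrier that comes to 1.2 kcal/mol. The blind forecast of 6.0 kcal/mol for the barrier lies 4.8 kcal/mol over the calculated value. For the step as a whole there is a reaction energy of -34.6 kcal/mol from the first minimum to the last. The barrier belongs to one starting conformer. The potential was trained to match ωB97M-V/def2-TZVPD.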